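The structures as drawn, `C1CCC(C[S@@H+:1][SiH2-:4])C1>>C1CCC(C[S:1][SiH3:4])C1`, place three groups on S1: the hydrogen H1, the silicon Si4 and a methylene group. That methylene is joined to a saturated ring of five carbon atoms. Si4 carries two hydrogens of its own, and the drawing gives it a formal negative charge, against a formal positive charge on S1. The step drawn here, read from left to right, is a shift of a hydrogen from sulfur to silicon in the Lewis adduct of a silylene with a single thiol molecule, the second half of the insertion into the S-H bond, computed in the gas phase. Two changes are drawn: Si4-H1 forms and S1-H1 breaks. In the product, Si4 bears three hydrogens, S1 bears the methylene group and Si4, and neither atom has a formal charge. The link between sulfur and silicon is drawn single on both sides.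

Several questions remain open at this stage. How stretched are the two bonds to H1 at the saddle point? Is one of them further along than the other? What becomes of the charges on sulfur and silicon? How high is the climb, and where does the step end?

The bond to be broken starts with S1-H1 at 1.36 Å at the reactant end of the path, and the new bond ends with Si4-H1 at 1.49 Å at the product end of the path. Between these two ends, the optimised saddle structure has lengths of 1.66 Å for Si4-H1 and 1.62 Å for S1-H1 at the transition state. The bond orders are of Wiberg's kind, in the IAO basis and the charges are IAO charges, at B3LYP-D3(BJ)/def2-SVP. Progress along the two bonds can now be stated: Si4-H1 has covered 57% of the way to its product bond order at the transition state, and S1-H1 has covered 56% of the way to its product bond order. At the transition state, Si4-H1 and S1-H1 are about equally far along. The saddle point is central, and the path runs in one stage.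

The bond between sulfur and silicon, drawn alike at both ends, carries a bond order of 0.80 for Si4-S1 at the transition state. For the charges, the calculation assigns 0.21 e on S1 at the reactant end of the path and -0.07 e on Si4. Beside these stand -0.03 e on S1 at the transition state and 0.16 e on Si4.

That leaves the energies. What follows is electronic energy with zero-point energy at ωB97M-V/def2-TZVP on geometries from B3LYP-D3(BJ)/def2-SVP in the gas phase, with each barrier counted from the minimum at the reactant end of the path, wherever nothing else is named. The climb to the saddle point comes out as a barrier of 16.3 kcal/mol at ωB97M-V/def2-TZVP//B3LYP-D3(BJ)/def2-SVP in the gas phase, in electronic energy with zero-point energy, above the minimum at the reactant end of the path. The path ends with a -44.1 kcal/mol reaction energy at ωB97M-V/def2-TZVP//B3LYP-D3(BJ)/def2-SVP in the gas phase, in electronic energy with zero-point energy, between the minima at the two ends of the path.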